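In `C[C:1](=[CH2:8])[N-:9][N+:7]#[C:3]c1ccc(C#N)cc1>>C[C:1]1=[N:9][N:7]=[C:3](c2ccc(C#N)cc2)[CH2:8]1` the bond to be made is C3-C8, and no bond is drawn as broken outright. The other changes lie in the drawn bond multiplicities. C1-C8 drops to a single bond. N9-C1 rises to a double bond. C3-N7 is drawn triple on the left and double on the right. N9-N7 is drawn single on both sides. The reacting chain runs from C8 through C1, N9 and N7 to C3, with a formal negative charge on N9 and a formal positive charge on N7. C8 is a methylene end, bonded to C1, and C1 also carries the methyl group. C3 carries a benzene ring, and that ring bears a cyano group in the para position. C3 and C8 are the two ends of the chain, so a ring closes when they bond. The product `C[C:1]1=[N:9][N:7]=[C:3](c2ccc(C#N)cc2)[CH2:8]1` has a five-membered ring with two neighbouring nitrogen atoms and carries no formal charge. In that ring, C8 remains a methylene carbon, now bonded to both C1 and C3.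

The step drawn here, read from left to right, is a 1,5-electrocyclisation of an N-vinyl nitrile imine.

Two conventions apply from here on. What follows is electronic energy at B3LYP-D3(BJ)/def2-SVP in the gas phase wherever nothing else is named, with each barrier counted from the minimum at the reactant end of the path. Bond orders are Wiberg bond orders in the IAO basis.

The atoms to look at along the path are C3 and C8: once 25% of the stretch of the path in which the bonds change lies behind, the electronic energy at B3LYP-D3(BJ)/def2-SVP in the gas phase has come to 17.3 kcal/mol above the minimum at the reactant end of the path; C3-C8 measures 2.48 Å (bond order 0.25). Where does the transition state lie? 31% of the stretch of the path in which the bonds change lies before the transition state. How far has the bond change come at the transition state? Judged by how far the bond change has come at the transition state, 27% (under 40% early, over 60% late), the transition state is early; the per cent of the stretch says where it lies on the way, which is another measure. How high is the barrier for the closure of C3-C8? The calculation gives a barrier of 17.7 kcal/mol in electronic energy above the minimum at the reactant end of the path at B3LYP-D3(BJ)/def2-SVP in the gas phase. Beside it stands a barrier of 13.7 kcal/mol in electronic energy above the minimum at the reactant end of the path at ωB97M-V/def2-TZVP//B3LYP-D3(BJ)/def2-SVP in the gas phase.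

Along the path the bonds change in one stage. At what point of the stretch has C3-C8 come half of the way? C3-C8 reaches half of its change at 48% of the stretch of the path in which the bonds change. C3 and C8 are again the atoms to look at: once 98% of the stretch of the path in which the bonds change lies behind, the electronic energy at B3LYP-D3(BJ)/def2-SVP in the gas phase has come to 23.5 kcal/mol below the minimum at the reactant end of the path; C3-C8 measures 1.66 Å (bond order 0.96). The point at 98% of that stretch is not the path's end: its energy stands 17.0 kcal/mol above the minimum at the product end of the path. For the whole step the calculation finds a reaction energy of -40.5 kcal/mol in electronic energy between the minima at the two ends of the path at B3LYP-D3(BJ)/def2-SVP in the gas phase. B3LYP-D3(BJ)/def2-SVP puts this step's reaction energy too high: on the same geometries ωB97M-V/def2-TZVP gives -52.6 kcal/mol.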